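`COC[CH:1]([OH:7])[CH2:8]C`

On C1 of the secondary alcohol `COC[CH:1]([OH:7])[CH2:8]C` sit a hydroxyl group, O7 with its hydrogen H7, a single hydrogen and a methoxymethyl group; the fourth neighbour of C1 is C8, the methylene carbon of an ethyl group. C8 itself bears two hydrogens and a methyl group. The ether oxygen of the methoxymethyl group stands one carbon away from C1. The step as drawn is `COC[CH:1]([OH:7])[CH2:8]C>>COC[CH:1]=[O:7].C[CH3:8]`. By its class are meant the steps of two public data sets, computed anew, that share its pattern of bonds formed, broken and changed in order between the same elements.

Which bonds change? Two bonds break and one forms, all among four atoms. C1-C8 breaks, which parts the ethyl group from C1. O7-H7 breaks as well, and C8-H7 forms: the hydrogen on the oxygen ends up on the carbon that has left C1. C1-O7 rises to a double bond.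

What lies outside these changes? The methoxymethyl group, the hydrogen on C1, and the methyl group and two hydrogens of C8 hold the same bonds on both sides of the arrow. The alcohol carries no formal charge, and neither product does.

How are the reacting atoms linked at the saddle point? C1, O7, H7 and C8 form a ring of four atoms there, with H7 between O7 and C8 and with C1 joined to both O7 and C8.

What is new on the product side? One molecule has become two. The aldehyde `COC[CH:1]=[O:7]`, methoxyacetaldehyde, has its carbonyl group at C1 and O7, and C1 now has three neighbours. Ethane, `C[CH3:8]`, has C8 with a third hydrogen, the former H7, in place of its link to C1.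

Geometries from B3LYP-D3(BJ)/def2-SVP; on them electronic energies in the gas phase, barriers from the minimum at the reactant end of the path. +0.2 kcal/mol: by so much this step's barrier moves from B3LYP/def2-SVP, 85.9 kcal/mol, to B3LYP-D3(BJ)/def2-SVP, 86.1 kcal/mol. Its class, 194 steps computed alike, has a median of 0.0 kcal/mol for that change, with eight of ten from -0.4 kcal/mol to +0.4 kcal/mol: this step lies inside that span. Between B3LYP/def2-SVP and B3LYP-D3(BJ)/def2-SVP the class's median move is small, 0.0 kcal/mol: on a next step of this class computed alike it is the allowance that counts: 0.4 kcal/mol around the barrier at B3LYP/def2-SVP with the median added, as in eight of ten or more of these steps. On this step itself 85.9 kcal/mol with the median added gives 85.9 kcal/mol, 0.2 kcal/mol from the 86.1 kcal/mol at B3LYP-D3(BJ)/def2-SVP: within that allowance; without the median added the miss is 0.2 kcal/mol; this step is one of the 194 steps counted.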